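We start with the four-membered ring on the left of this reaction: `C[C@:5]1(C(F)F)[CH:4]=[CH:2][C:8]1=O>>C/[C:5](C(F)F)=[CH:4]\[CH:2]=[C:8]=O`. C5 is the ring carbon with no hydrogen, and it carries a methyl group and a difluoromethyl group. Its ring neighbours are C8, the carbonyl carbon, and C4. C4 is joined by the ring double bond to C2, each of these two carbons has one hydrogen, and C2 closes the ring by its bond to C8.

As drawn, from left to right, this step is an electrocyclic ring opening of a cyclobutenone to a vinylketene.

Let us lay the two drawings side by side. C8-C5 breaks, and the right-hand structure has an open chain with the oxygen at its end. C8-C2 rises to a double bond. C4-C5 rises to a double bond. C2-C4 drops to a single bond. The methyl and difluoromethyl groups stay on C5.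

That leaves us with several questions. How stretched is the breaking bond at the saddle point? How far have its neighbours changed by then? Does either end of the breaking bond take up charge? And how high is the climb?

The bond orders are of Wiberg's kind, in the IAO basis and the charges are IAO charges, at B3LYP-D3(BJ)/def2-SVP. Take the breaking bond. The ring has C8-C5 at 1.58 Å at the reactant end of the path, and the optimised saddle point has C8-C5 at 2.13 Å at the transition state. That stretched bond carries a bond order of 0.39 for C8-C5, and C8-C5 has covered 60% of the way to its product bond order.

What about the bonds next door? At this same geometry the calculation has a bond order of 1.33 for C8-C2, a bond order of 1.30 for C4-C5 and a bond order of 1.44 for C2-C4.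

Now the two ends of the breaking bond. The carbonyl carbon has a charge of 0.37 e on C8 at the reactant end of the path and a charge of 0.40 e on C8 at the transition state. Its partner has a charge of -0.05 e on C5 at the reactant end of the path and a charge of -0.11 e on C5 at the transition state.

Where does this structure stand between the ring and the open chain? The transition state is central. And what does the route look like as a whole? The path has a single stage.

Now for the height of the climb. What follows is free energy (low modes after Grimme, 1 M) at ωB97M-V/def2-TZVP on geometries from B3LYP-D3(BJ)/def2-SVP in the gas phase, with each barrier counted from the minimum at the reactant end of the path, wherever nothing else is named. The calculation gives a 29.5 kcal/mol barrier at ωB97M-V/def2-TZVP//B3LYP-D3(BJ)/def2-SVP in the gas phase, in free energy (low modes after Grimme, 1 M), above the minimum at the reactant end of the path. And where does the open chain end up? For the whole step, we arrive at a reaction energy of -4.0 kcal/mol at ωB97M-V/def2-TZVP//B3LYP-D3(BJ)/def2-SVP in the gas phase, in free energy (low modes after Grimme, 1 M), between the minima at the two ends of the path.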